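`O=[C:1]1[C@H:7]2[CH:4]=[CH:6][C@@H:3]([O:8]1)[CH:11]=[CH:9]2>>O=[C:1]=[O:8].[cH:7]1[cH:4][cH:6][cH:3][cH:11][cH:9]1`

`O=[N+]([O-])c1ccc([C:11]2=[CH:9][C@@H:7]3[C:1](=O)[O:8][C@H:3]2[CH:6]=[CH:4]3)cc1>>O=[C:1]=[O:8].O=[N+]([O-])c1ccc(-[c:11]2[cH:3][cH:6][cH:4][cH:7][cH:9]2)cc1`

The two reactions shown share their class: either one, taken from left to right as drawn, is a retro-Diels-Alder loss of carbon dioxide from the bicyclic adduct of a 2-pyrone and an alkyne.

The single change between the two structures is the group on C11: the hydrogen member carries a hydrogen atom there, the 4-nitrophenyl member a 4-nitrophenyl ring, joined through one of its ring carbons. The left-hand side of each reaction holds one molecule, the bicyclic adduct. Its bridgehead carbons C7 and C3 are linked by three bridges: C1 and O8, with C1 also carrying a carbonyl oxygen; C4 and C6, joined by a double bond; and C9 and C11, joined by a double bond. The right-hand side holds two molecules: carbon dioxide, and a benzene ring made of C7, C4, C6, C3, C11 and C9. In the hydrogen member that second molecule is benzene itself; in the 4-nitrophenyl member it is a benzene ring bearing the 4-nitrophenyl group on C11.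

The bond changes are the same in both reactions. Two bonds break, C7-C1 and C3-O8. O8-C1 rises to a double bond. C7-C4, C7-C9, C6-C3 and C3-C11, drawn single on the left, gain double-bond character. C4-C6 and C9-C11 are drawn as double bonds on the left and as benzene ring bonds on the right.

On the left-hand side the changed group sits on the double-bond carbon C11, next to C3, one end of the C3-O8 bond that breaks. On the right-hand side it sits on that same carbon, now a benzene ring carbon between C3 and C9.

A reaction energy is, for both members, the difference between the separate, relaxed molecules of the two sides, left-hand side subtracted from right-hand side; structures are not part of the comparison: reactants and products are the gas-phase ones in both media; the reaction energies compared are electronic ones, from the single level B3LYP-D3(BJ)/def2-SVP; lower means more negative or less positive, and a lower member is named only where the two differ by more than 1.0 kcal/mol.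

The hydrogen member has a reaction energy of -50.0 kcal/mol in the gas phase, the 4-nitrophenyl member one of -48.4 kcal/mol; the difference comes to 1.6 kcal/mol, and the lower value belongs to the hydrogen member.

For the reaction energy in a conductor-like polarizable continuum model of acetonitrile the calculation returns -46.5 kcal/mol for the hydrogen member and -44.8 kcal/mol for the 4-nitrophenyl member, so that the hydrogen member lies 1.7 kcal/mol lower.

The difference, the 4-nitrophenyl member's reaction energy less the hydrogen member's, is what a formal exchange would cost or give: the 4-nitrophenyl member's reaction forwards together with the hydrogen member's backwards.

The shifts from the gas phase to the conductor-like model of acetonitrile are +3.5 kcal/mol (the hydrogen member) and +3.6 kcal/mol (the 4-nitrophenyl member): the difference goes from +1.6 kcal/mol to +1.7 kcal/mol, a change of 0.1 kcal/mol.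

For 326 pairs from 245 reactions of the class, this change of medium shifts a reaction energy by 3.1 kcal/mol and the difference within a pair by 0.3 kcal/mol, median sizes; in eight pairs out of ten the difference changes by at most 0.5 kcal/mol; a lower member can be named in the gas phase in 247 pairs: in the conductor-like model of acetonitrile the same member is lower in 234, the other in none, and the call is too close in 13; this pair is part of that count.

If a further pair from the class is to be judged, estimate the difference in the conductor-like model of acetonitrile by the one in the gas phase; eight times out of ten the two lie within 0.5 kcal/mol; of the 247 ranked pairs the ranking survives in 234; single reaction energies are shifted at least twice as much, 3.1 kcal/mol against 0.3 kcal/mol in the median; the accuracy of the continuum model is not what these counts test.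

Carried over unchanged, this pair's difference would be off by 0.1 kcal/mol, within the 0.5 kcal/mol allowed; the ranking is the same both times: the hydrogen member lies lower in the gas phase and in the conductor-like model of acetonitrile.

How often such an estimate holds was counted on some computed cases of the class; for further cases it may hold less often.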